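`N#C[c:3]1[cH:6][cH:8]o[cH:7]1.COC(=O)[C:1](CO)=[CH2:9]`

Six reacting atoms make up the ring at the saddle point of this step: C1, C9, C7, C3, C6 and C8. The reaction as drawn is `N#C[c:3]1[cH:6][cH:8]o[cH:7]1.COC(=O)[C:1](CO)=[CH2:9]>>COC(=O)[C@@:1]1(CO)[C@H:8]2O[C@H:7]([C:3](C#N)=[CH:6]2)[CH2:9]1`. As drawn, from left to right, this step is a Diels-Alder reaction.

Take the two partners in turn. In `N#C[c:3]1[cH:6][cH:8]o[cH:7]1` the five-membered ring holds one oxygen, which is bonded to C7 and C8, and the cyano group stands on C3. In `[CH2:9]=[C:1](CO)C(=O)OC` C1 carries the ester group and the hydroxymethyl group, and C9 is the methylene end of the double bond C1-C9. Two bonds form: C8-C1 and C7-C9. C1-C9 drops to a single bond, as do C8-C6 and C3-C7, while C6-C3 rises to a double bond. The product is a bridged bicycle, with the ring oxygen linking C7 and C8 and the cyano group still on C3. The saddle point in question is the exo one.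

Anyone planning this step wants a barrier, and a barrier is always a barrier at some level. The saddle point and the minima on both sides were optimised at B3LYP-D3(BJ)/def2-SVP. The levels M06-2X/6-31G(d) and M06-2X/def2-TZVP are single points on those structures. How high is the barrier at each level? And how far apart do the numbers lie?

To fix the terms, here the level is B3LYP-D3(BJ)/def2-SVP in the gas phase, energies are told in electronic energy and a barrier is measured from the separated molecules, save where something else is named. The optimised saddle point itself gives a barrier that comes to 12.0 kcal/mol in electronic energy above the separated molecules at B3LYP-D3(BJ)/def2-SVP in the gas phase. The first single point brings a barrier that comes to 13.8 kcal/mol in electronic energy above the separated molecules at M06-2X/6-31G(d)//B3LYP-D3(BJ)/def2-SVP in the gas phase. The second single point brings a barrier that comes to 18.3 kcal/mol in electronic energy above the separated molecules at M06-2X/def2-TZVP//B3LYP-D3(BJ)/def2-SVP in the gas phase.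

And the product side? The optimised minima give a reaction energy that comes to -11.9 kcal/mol in electronic energy between the separate, relaxed molecules of the two sides at B3LYP-D3(BJ)/def2-SVP in the gas phase. The first single point has a reaction energy that comes to -17.1 kcal/mol in electronic energy between the separate, relaxed molecules of the two sides at M06-2X/6-31G(d)//B3LYP-D3(BJ)/def2-SVP in the gas phase. The second has a reaction energy that comes to -10.9 kcal/mol in electronic energy between the separate, relaxed molecules of the two sides at M06-2X/def2-TZVP//B3LYP-D3(BJ)/def2-SVP in the gas phase.

Now each single point goes beside the level of the optimisation, barrier by barrier. In electronic energy in the gas phase, the change from B3LYP-D3(BJ)/def2-SVP to M06-2X/6-31G(d)//B3LYP-D3(BJ)/def2-SVP raises the barrier, counted from the separated molecules, by 1.8 kcal/mol. For the remaining single point, in electronic energy in the gas phase, the change from B3LYP-D3(BJ)/def2-SVP to M06-2X/def2-TZVP//B3LYP-D3(BJ)/def2-SVP raises the barrier, counted from the separated molecules, by 6.3 kcal/mol.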